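Read as drawn, the reaction `C[C:9]#[N+:4][N-:8][C:3](c1ccc(F)cc1)=[CH2:7]>>C[C:9]1=[N:4][N:8]=[C:3](c2ccc(F)cc2)[CH2:7]1` carries a methyl group on C9, a para-fluorophenyl group on C3 and two hydrogens on C7, the methylene end. Two nitrogens, N4 and N8, link C9 to C3. The step drawn here, read from left to right, is a 1,5-electrocyclisation of an N-vinyl nitrile imine.

What is the reactant? In `[CH2:7]=[C:3]([N-:8][N+:4]#[C:9]C)c1ccc(F)cc1` an open chain of five atoms runs C9, N4, N8, C3, C7. C9 is joined to N4 by a triple bond. N4 carries a formal positive charge and N8 a formal negative charge. These three atoms make up the nitrile imine unit. N8 is bonded by a single bond to C3, and C3 is joined to C7 by a double bond, which gives the vinyl unit on N8.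

Which atoms meet? The two ends of that chain do, C9 and C7. C9-C7 forms, and this new bond closes a ring. It is the one new bond of the step, and no bond breaks as drawn.

What happens to the bonds already present? C3-C7 drops to a single bond. N8-C3 rises to a double bond. C9-N4, a triple bond in the reactant, drops to a double bond. The link between the two nitrogens is drawn as a single bond on both sides. No bond within the methyl group or the fluorophenyl ring changes.

What is new in the product? `C[C:9]1=[N:4][N:8]=[C:3](c2ccc(F)cc2)[CH2:7]1` is a neutral five-membered ring with two adjacent nitrogens, and both formal charges are gone. C7 now bears its two hydrogens as the ring methylene between C9 and C3.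

Both barriers are electronic energies in the gas phase, counted from the reactant at its lowest located minimum, on geometries from B3LYP-D3(BJ)/def2-SVP. -3.9 kcal/mol: by so much this step's barrier moves from M06-2X/def2-TZVP, 17.7 kcal/mol, to ωB97M-V/def2-TZVP, 13.8 kcal/mol. That move has a median of -4.8 kcal/mol in its class (52 steps computed alike) and runs from -5.1 kcal/mol to -3.7 kcal/mol in eight of ten: this step lies inside that span. A next step of this class computed alike: its barrier at M06-2X/def2-TZVP plus the class's median, give or take 1.1 kcal/mol, is what to expect at ωB97M-V/def2-TZVP: it held in eight of ten or more of these steps. This step's own sum, 12.9 kcal/mol, misses its barrier at ωB97M-V/def2-TZVP by 0.9 kcal/mol: within the allowance; taken as it is, the barrier at M06-2X/def2-TZVP misses that at ωB97M-V/def2-TZVP by 3.9 kcal/mol; this step is itself among the 52 steps counted.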